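`C[n:2]1[n:1][n:8][c:6](C2CCCC2)[n:7]1`

C6-N8 and N2-N1 are the two bonds that break in `C[n:2]1[n:1][n:8][c:6](C2CCCC2)[n:7]1>>C[N-:2][N+:7]#[C:6]C1CCCC1.[N:1]#[N:8]`. The step drawn here, read from left to right, is a loss of dinitrogen from a 2,5-disubstituted tetrazole to a nitrile imine.

What does the reactant look like? It is a five-membered ring of four nitrogen atoms and one carbon atom, and the ring runs N2, N1, N8, C6, N7 and back to N2.

Which groups sit on the ring? A methyl group sits on N2, and a cyclopentyl group is attached to C6 through one of its ring carbons.

What do the two breaks cut out of the ring? They lift N1 and N8 out as a unit, and this unit departs as dinitrogen, drawn with a triple bond N1-N8.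

Does the step join atoms that stand apart in the reactant? No: N1-N8 and C6-N7 are neighbours in the ring already.

What is new in the open-chain product? C6-N7 is drawn as a triple bond, N7 carries a positive formal charge, and N2, now bonded to the methyl group and N7 alone, carries a negative formal charge.

Geometries from B3LYP-D3(BJ)/def2-SVP; on them electronic energies in the gas phase, barriers from the minimum at the reactant end of the path. This step's barrier is 49.6 kcal/mol at M06-2X/def2-TZVP and 50.5 kcal/mol at ωB97M-V/def2-TZVP: it moves by +0.9 kcal/mol. For that change the class's median is +1.3 kcal/mol over 64 steps computed alike; eight of ten lie between +0.8 kcal/mol and +1.4 kcal/mol; this step lies inside that span. Take the barrier at M06-2X/def2-TZVP of a next step computed alike and add the median of its class; the barrier at ωB97M-V/def2-TZVP should lie within 0.5 kcal/mol of that: it held in eight of ten or more of these steps. Taken as it is, this step's barrier at M06-2X/def2-TZVP misses the one at ωB97M-V/def2-TZVP by 0.9 kcal/mol; adding the median gives 50.9 kcal/mol and leaves 0.4 kcal/mol: within the allowance. This step is one of the 64 steps counted.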